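The question: how high is the barrier of the step below, and how far does that number differ from one level of theory to the next?

In `OC[c:1]1[n:9][n:8][cH:11][n:2][n:5]1` the six-membered ring holds two carbons and four nitrogens. The hydroxymethyl group sits on C1 and a hydrogen on C11. C1 stands between N5 and N9, and C11 stands between N2 and N8. In `CO[C:4]#[CH:3]` the methoxy group sits on C4, and C3 carries a hydrogen. The step as drawn is `OC[c:1]1[n:9][n:8][cH:11][n:2][n:5]1.CO[C:4]#[CH:3]>>CO[C:4]1=[CH:3][C@:1]2(CO)[N:9]=[N:8][C@H:11]1[N:2]=[N:5]2`. The step drawn here, read from left to right, is a Diels-Alder reaction of an azine with an alkyne.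

Two bonds form, C1-C3 and C11-C4. The carbon with the hydroxymethyl group thus ends up bonded to the carbon with the hydrogen, and the carbon with the methoxy group ends up bonded to the ring carbon with the hydrogen. In the product C1-N5, N2-C11, C1-N9 and N8-C11 are drawn as single bonds, N5-N2 and N9-N8 as double bonds, and C3-C4 as a double bond. C1 and C11 are now bridged three ways: through N5 and N2, through N9 and N8, and through C3 and C4.

The saddle point and the minima on both sides were optimised at B3LYP-D3(BJ)/def2-SVP in gas phase. How high does the saddle point lie at that level, and what do other levels give on those same structures?

For the energies, unless something else is named, barriers are counted from the separated molecules and given in electronic energy, in the gas phase, at B3LYP-D3(BJ)/def2-SVP. The step at the geometry's own level has a barrier that comes to 9.5 kcal/mol in electronic energy above the separated molecules at B3LYP-D3(BJ)/def2-SVP in the gas phase. It also has a -49.5 kcal/mol reaction energy in electronic energy between the separate, relaxed molecules of the two sides at B3LYP-D3(BJ)/def2-SVP in the gas phase.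

Three further levels remain, each a single point on the optimised structures. The two that share a basis set come next, and the one that shares its basis set with the geometry's own level comes at the end.

The step now shows a barrier that comes to 9.9 kcal/mol in electronic energy above the separated molecules at PBE0-D3(BJ)/def2-TZVP//B3LYP-D3(BJ)/def2-SVP in the gas phase. Beside it stands a -54.5 kcal/mol reaction energy in electronic energy between the separate, relaxed molecules of the two sides at PBE0-D3(BJ)/def2-TZVP//B3LYP-D3(BJ)/def2-SVP in the gas phase. Against the starting value, in electronic energy in the gas phase, the change from B3LYP-D3(BJ)/def2-SVP to PBE0-D3(BJ)/def2-TZVP//B3LYP-D3(BJ)/def2-SVP moves the barrier, counted from the separated molecules, by 0.4 kcal/mol: the two values count as about the same.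

What does the second level of the pair give? The step has a barrier that comes to 13.8 kcal/mol in electronic energy above the separated molecules at ωB97M-V/def2-TZVP//B3LYP-D3(BJ)/def2-SVP in the gas phase, and with it a -50.5 kcal/mol reaction energy in electronic energy between the separate, relaxed molecules of the two sides at ωB97M-V/def2-TZVP//B3LYP-D3(BJ)/def2-SVP in the gas phase. In electronic energy in the gas phase, the change from B3LYP-D3(BJ)/def2-SVP to ωB97M-V/def2-TZVP//B3LYP-D3(BJ)/def2-SVP raises the barrier, counted from the separated molecules, by 4.3 kcal/mol.

The remaining level assigns the step a barrier that comes to 13.3 kcal/mol in electronic energy above the separated molecules at ωB97X-D/def2-SVP//B3LYP-D3(BJ)/def2-SVP in the gas phase. Its companion figure is a -52.3 kcal/mol reaction energy in electronic energy between the separate, relaxed molecules of the two sides at ωB97X-D/def2-SVP//B3LYP-D3(BJ)/def2-SVP in the gas phase. In electronic energy in the gas phase, the change from B3LYP-D3(BJ)/def2-SVP to ωB97X-D/def2-SVP//B3LYP-D3(BJ)/def2-SVP raises the barrier, counted from the separated molecules, by 3.8 kcal/mol.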